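On seeing `C=[C:8](C)[CH:9](C[C:6](O)=[O:5])[NH2:4]` and `[H]/[N:4]=[CH:9]/C[C:6](O)([OH:5])[C:8](=C)C`, the forecaster thought of an intramolecular group transfer done in a single act. As drawn, C8 belongs to the isopropenyl group and is bonded to C9, the carbon that bears the amino group. The acid carbon C6 is joined to C9 through one methylene. In the product C8 is attached to C6, and the former H4 stands on O5.

What has to happen to the bonds? C9-C8 breaks and C6-C8 forms. N4-H4 breaks and O5-H4 forms. C9-N4 rises to a double bond, and C6-O5 drops to a single bond. The reacting atoms form a ring of six atoms at the saddle point.

How costly would this be? The forecaster reasoned that a strong carbon-carbon single bond must be given up. It reasoned that the migrating carbon could overlap only poorly with both of its termini at once. The forecaster pictured a partly carbanionic isopropenyl fragment kept between two carbons. The alkene on C8 was mistakenly expected to spread some of the developing negative charge (a carbanion at C8 is vinylic, so its lone pair is not conjugated with the π bond), and the travelling proton was expected to avoid a complete separation of charge. Even so, the forecaster expected a very high barrier, of the kind that neutral carbon migrations should have.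

What would the saddle point look like? The forecaster expected C9-C8 to be stretched well past a normal single bond. The proton was expected to lie roughly midway between nitrogen and oxygen. The forecaster judged bond breaking and bond making to be balanced, and it judged that the reaction should run neither strongly down nor strongly up in energy. From this it concluded that the transition state would be central.

Now to the optimised structures, beginning with the carbon that migrates. The carbon-carbon bond that is given up starts as C9-C8 at 1.53 Å at the reactant end of the path, and the saddle point has C9-C8 at 2.26 Å at the transition state. The forecast of 2.20 Å for C9-C8 was 0.06 Å too short, which counts as a hit. The new carbon-carbon contact appears there as C6-C8 at 1.92 Å, on its way to C6-C8 at 1.54 Å at the product end of the path.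

Where is the proton? The amine begins with N4-H4 at 1.02 Å at the reactant end of the path, and the saddle point keeps N4-H4 at 1.06 Å at the transition state. Towards the oxygen, the same structure has O5-H4 at 1.68 Å. On that distance, the forecast of 1.25 Å for O5-H4 was 0.43 Å too short.

How far has each bond come? A word on the measures: the bond orders are of Wiberg's kind, in the IAO basis and the charges are IAO charges, at B3LYP-D3(BJ)/def2-SVP. Among the carbon bonds, C9-C8 has made 73% of its change in bond order at the transition state, and C6-C8 has made 54% of its change in bond order. For the two bonds to hydrogen, N4-H4 has made 20% of its change in bond order, and O5-H4 has made 17% of its change in bond order. As to the sequence, along the path N4-H4 lags behind C9-C8, and along the path O5-H4 lags behind C6-C8. The proton's own two bonds come next: along the path N4-H4 and O5-H4 change together. Along the path the bonds change in one stage.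

Where does this place the saddle point between the two ends? On average the four forming and breaking bonds stand at 41% of their change in bond order at the transition state. The blind forecast that the transition state would be central holds: this is a central transition state.

What do the charges show on the migrating carbon and its neighbours? The calculation starts from C8 with a charge of 0.01 e at the reactant end of the path and arrives at C8 with a charge of -0.11 e at the transition state. The carbon it leaves goes from C9 with a charge of 0.02 e at the reactant end of the path to C9 with a charge of 0.12 e at the transition state. The oxygen that receives the proton goes from O5 with a charge of -0.46 e at the reactant end of the path to O5 with a charge of -0.61 e at the transition state.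

How high is the climb? For the energies, the level is ωB97M-V/def2-TZVP//B3LYP-D3(BJ)/def2-SVP in the gas phase and the energies are given in electronic energy, unless something else is named; a barrier is counted from the minimum at the reactant end of the path. Across the whole step the computed result is a reaction energy in electronic energy between the minima at the two ends of the path at ωB97M-V/def2-TZVP//B3LYP-D3(BJ)/def2-SVP in the gas phase that comes to 21.9 kcal/mol. At this level and between these minima, the step runs further uphill than the forecaster judged. Two other functionals can be asked on the same geometries. One of them yields a barrier of 71.3 kcal/mol in electronic energy above the minimum at the reactant end of the path at B3LYP-D3(BJ)/def2-SVP in the gas phase. Another yields a barrier of 75.7 kcal/mol in electronic energy above the minimum at the reactant end of the path at M06-2X/def2-TZVP//B3LYP-D3(BJ)/def2-SVP in the gas phase. The reference functional leaves a barrier of 75.5 kcal/mol in electronic energy above the minimum at the reactant end of the path at ωB97M-V/def2-TZVP//B3LYP-D3(BJ)/def2-SVP in the gas phase. Against this value, the blind forecast of 60.0 kcal/mol for the barrier in electronic energy above the minimum at the reactant end of the path at ωB97M-V/def2-TZVP//B3LYP-D3(BJ)/def2-SVP in the gas phase was 15.5 kcal/mol too low.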